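The question is what happens to the bonds in `CC/[CH:1]=[N+:9](/C)[CH2-:2].N#CC[C:8]#[CH:3]>>CC[C@H:1]1[N:9](C)[CH2:2][C:8](CC#N)=[CH:3]1`, and how high the barrier to that change is.

The bonds change in a ring of five atoms: C1, N9, C2, C8 and C3. As drawn, from left to right, this step is a 1,3-dipolar cycloaddition of an azomethine ylide to an alkyne. Partner A is `[CH2-:2]/[N+:9](C)=[CH:1]\CC`, which bears C1, C2 and N9, and partner B is `[CH:3]#[C:8]CC#N`, which bears C3 and C8. In partner A, C1 carries an ethyl group and a hydrogen and is double-bonded to N9. N9 carries a methyl group and a formal plus sign, and C2 is a methylene end with a formal minus sign. In partner B, C3 is the alkyne carbon with the hydrogen, and C8 carries a methylene group that leads on to the cyano group.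

Two bonds form, C1-C3 and C2-C8, and they close the ring. C1-N9 drops to a single bond, and the triple bond C3-C8 ends as a double bond in the product. Three questions are open. How long are the new bonds at the saddle point? Does one of them run ahead of the other? Which partner gives up electrons?

The optimised saddle point has a single imaginary frequency of 265i cm-1 and lengths of 2.52 Å for C1-C3 and 2.54 Å for C2-C8 at the transition state. For comparison, the new ring has a C1-C3 distance of 1.51 Å at the product end of the path and a C2-C8 distance of 1.51 Å. By bond order is meant the Wiberg bond order in the IAO basis, by charge the IAO charge, at B3LYP-D3(BJ)/def2-SVP. The forming bonds appear as C1-C3 with a bond order of 0.19 at the transition state and C2-C8 with a bond order of 0.19. C1-C3 and C2-C8 are about equally far along at the transition state. On average the two forming bonds stand at 17% of their change in bond order at the transition state. Inside the partners, the saddle point has C1-N9 with a bond order of 1.35 and C3-C8 with a bond order of 2.66. The path has a single stage, and the saddle point is early.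

Now the direction of electron flow. Partner A has given up 0.16 e of charge at the transition state, and partner B has taken up 0.16 e of charge at the transition state. The methylene end of partner A, C2, goes from a charge of -0.41 e on C2 at the reactant end of the path to a charge of -0.34 e on C2 at the transition state.

Read every energy as electronic energy at ωB97M-V/def2-TZVP on geometries from B3LYP-D3(BJ)/def2-SVP in the gas phase unless the sentence names something else, and every barrier as measured from the separated molecules. What does it take to bend each partner into its shape at the saddle point? The electronic distortion energy of partner A at B3LYP-D3(BJ)/def2-SVP in the gas phase, 5.8 kcal/mol, and that of partner B, 6.1 kcal/mol, are about the same. Against these costs stands an electronic interaction energy of -16.5 kcal/mol between the two distorted partners at the transition state at B3LYP-D3(BJ)/def2-SVP in the gas phase.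

How high, then, is the barrier? The step has a barrier above the separated molecules, in electronic energy at ωB97M-V/def2-TZVP//B3LYP-D3(BJ)/def2-SVP in the gas phase that comes to -1.6 kcal/mol. Counted the other way, it has a barrier above the complex of the two partners, in electronic energy at ωB97M-V/def2-TZVP//B3LYP-D3(BJ)/def2-SVP in the gas phase that comes to 4.1 kcal/mol. The minus sign means that the saddle point lies below the separated molecules, which first bind to a complex 5.7 kcal/mol below them.

Where does the step end? The closed ring comes with a reaction energy between the separate, relaxed molecules of the two sides, in electronic energy at ωB97M-V/def2-TZVP//B3LYP-D3(BJ)/def2-SVP in the gas phase that comes to -90.0 kcal/mol.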